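Five reacting atoms form the ring at the saddle point of this step: `C[N-:6][N+:8]#[C:3]C(F)(F)F.C[C:5](CC(F)(F)F)=[O:7]>>C[N:6]1[N:8]=[C:3](C(F)(F)F)[O:7][C@@:5]1(C)CC(F)(F)F`. Three of them, N6, N8 and C3, come from `C[N-:6][N+:8]#[C:3]C(F)(F)F`, where N6 carries the negative formal charge, N8 the positive one, and C3 the trifluoromethyl group. The other two, C5 and O7, are the carbonyl group of `CC(=O)CC(F)(F)F`.

What must change in that ring? Two bonds form, C3-O7 and N6-C5. O7-C5, drawn double on the left, drops to a single bond. C3-N8, drawn triple on the left, stands double in the product, `CN1N=C(C(F)(F)F)O[C@@]1(C)CC(F)(F)F`. The step drawn here, read from left to right, is a 1,3-dipolar cycloaddition of a nitrile imine to a carbonyl group.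

On which structures do the energies rest? The saddle point and the minima on both sides were optimised at B3LYP-D3(BJ)/def2-SVP, and every other level below is a single point on those geometries.

How high is the barrier at the geometry's own level, and what separates the two ends of the step? Unless something else is named, barriers are counted from the separated molecules and given in electronic energy, in the gas phase, at B3LYP-D3(BJ)/def2-SVP. The calculation gives a barrier of 3.1 kcal/mol at B3LYP-D3(BJ)/def2-SVP in the gas phase, in electronic energy, above the separated molecules. The balance of the whole step comes to a reaction energy of -51.2 kcal/mol at B3LYP-D3(BJ)/def2-SVP in the gas phase, in electronic energy, between the separate, relaxed molecules of the two sides.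

What does B3LYP/6-31G(d) give on these same geometries? On those geometries the calculation yields a barrier of 10.3 kcal/mol at B3LYP/6-31G(d)//B3LYP-D3(BJ)/def2-SVP in the gas phase, in electronic energy, above the separated molecules. Set against the geometry's own level, from B3LYP-D3(BJ)/def2-SVP to B3LYP/6-31G(d)//B3LYP-D3(BJ)/def2-SVP the barrier, counted from the separated molecules, rises by 7.2 kcal/mol; both barriers are in electronic energy in the gas phase. For the step from end to end, those geometries carry a reaction energy of -44.0 kcal/mol at B3LYP/6-31G(d)//B3LYP-D3(BJ)/def2-SVP in the gas phase, in electronic energy, between the separate, relaxed molecules of the two sides.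

One question remains open: what do another functional and another basis set, taken at once in M06-2X/6-311+G(d,p), give for the same saddle point? Here, on the same geometries, the calculation arrives at a barrier of 8.9 kcal/mol at M06-2X/6-311+G(d,p)//B3LYP-D3(BJ)/def2-SVP in the gas phase, in electronic energy, above the separated molecules. Again measured from the geometry's own level, from B3LYP-D3(BJ)/def2-SVP to M06-2X/6-311+G(d,p)//B3LYP-D3(BJ)/def2-SVP the barrier, counted from the separated molecules, rises by 5.8 kcal/mol; both barriers are in electronic energy in the gas phase. The balance of the step stands at a reaction energy of -56.0 kcal/mol at M06-2X/6-311+G(d,p)//B3LYP-D3(BJ)/def2-SVP in the gas phase, in electronic energy, between the separate, relaxed molecules of the two sides.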